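The bonds to be made and broken in this step are read from the atom labels of `CC/[C:4]([CH+][CH:3]=[CH2:9])=[CH:1]\C>>CC[C:4]1=C[CH+:3][CH2:9][C@@H:1]1C`. The step drawn here, read from left to right, is a 4 pi electrocyclic ring closure of a pentadienyl cation. The reactant is an open cation of eight carbons, and five of them form the reacting chain, which runs C9, C3, an unlabelled carbon, C4, C1. C9 is a methylene end, doubly bonded to C3, and C3 bears one hydrogen. The unlabelled carbon between C3 and C4 bears one hydrogen and, as drawn, the formal positive charge. C4 bears an ethyl group and no hydrogen, and it is doubly bonded to C1. C1, at the far end of the chain from C9, bears one hydrogen and a methyl group, and the drawing marks the configuration of its double bond. The ethyl and methyl groups stand outside the chain and take no part in the bond changes as drawn. The two ends of the chain, C9 and C1, are the atoms that have to meet. C9-C1 forms between them, and no connection of the chain breaks. C9-C3 drops to a single bond. C4-C1 drops to a single bond. The product, `CC[C:4]1=C[CH+:3][CH2:9][C@@H:1]1C`, is an isomer of the reactant and holds a five-membered ring of C1, C4, the unlabelled carbon, C3 and C9. In it, C9 is a ring methylene, and C1 is a stereocentre with its hydrogen and methyl group. C4 still bears the ethyl group and is now doubly bonded to the unlabelled carbon, and the formal positive charge is drawn on C3. The geometries come from B3LYP-D3(BJ)/def2-SVP; the barriers, electronic energies in the gas phase, count from the reactant at its lowest located minimum. The barrier of this step: 12.8 kcal/mol at B3LYP/def2-SVP; 11.1 kcal/mol at B3LYP-D3(BJ)/def2-SVP; the move, -1.7 kcal/mol. That move has a median of -1.2 kcal/mol in its class (87 steps computed alike) and runs from -2.3 kcal/mol to -0.2 kcal/mol in eight of ten: this step lies inside that span. In eight of ten or more of these steps the class's median, added to the barrier at B3LYP/def2-SVP, gave the barrier at B3LYP-D3(BJ)/def2-SVP to within 1.1 kcal/mol: on a next step of the class computed alike allow for that much. On this step itself 12.8 kcal/mol with the median added gives 11.6 kcal/mol, 0.5 kcal/mol from the 11.1 kcal/mol at B3LYP-D3(BJ)/def2-SVP: within that allowance; without the median added the miss is 1.7 kcal/mol; this step is one of the 87 steps counted.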